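Every bond stays in place through this step, and the end is drawn exactly as the start, for each of the pair we put on the board. On the left we draw `O=C(NS(=O)(=O)c1ccccc1)c1c[n:4][n:7](-[c:3]2[c:8]([CH3:6])ccc[c:9]2[CH3:5])[c:2]1C(F)(F)[F:1]`, molecule A, and on the right `CC(C)(C)CC(=O)N1C[C@H](O)C[C@H]1C(=O)NCc1c[cH:11][c:17](-[c:14]2[c:12]([CH3:10])nc[s:13]2)[c:16](C(F)(F)F)c1`, molecule B. Each shows the passage of two linked aromatic rings through a common plane. Let us read the axes first. In molecule A, N7-C3 ties a ring nitrogen of a pyrazole to a carbon of a benzene ring; in molecule B, C14-C17 ties a carbon of a thiazole to a carbon of a benzene ring. A neural network potential named OrbMol v2 provided coordinates and energies. Here is what the pair shares: a heteroaromatic ring at one end of the axis and a benzene ring at the other. Here is what differs: the axis starts from nitrogen in molecule A and from carbon in molecule B, and the partner ring holds sulfur only in molecule B. The far-off tails differ too, with a sulfonyl amide on the pyrazole of molecule A and a methylene-linked amide of a hydroxy-bearing pyrrolidine on the benzene ring of molecule B.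

We take molecule A first and walk round its axis. Next to the axis of molecule A, C2 bears a trifluoromethyl group, N4 is bare, C9 bears a methyl group and C8 bears a methyl group. Now we turn the rings until those flanks meet. In the flat form of molecule A C2 lines up with C8, and N4 with C9. In the starting form the angle between the two ring planes of molecule A is about 85°, at the top of the barrier 17°, in the final form about 85°. Which contacts do we watch at that point? On the edge where C2 of molecule A faces C8, the closest contact at the top of the barrier is F1···H6 at 2.09 Å. At the top of the barrier, where N4 of molecule A meets C9, N4···H5 is down to 2.40 Å. Now we add the energy scale to the board. Barriers count from the first minimum, as gas-phase electronic energy. With that zero set, the profile peaks at a saddle point 36.9 kcal/mol above the start for molecule A. Each barrier comes from one starting conformer only. The end minus the start of molecule A comes to 0.0 kcal/mol, and the two count as level.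

We move across the board and repeat the walk. Of the four atoms beside the axis of molecule B, C12 bears a methyl group, S13 is bare, C16 bears a trifluoromethyl group and C11 bears a hydrogen. Which atoms meet as these rings pass each other? At the top of the barrier C12 of molecule B faces C11 and S13 faces C16. The twist of one ring against the other of molecule B reads 2° at the top of the barrier, against about 85° in the starting form and about 65° in the final form. We mark one contact along the way. On the edge where C12 of molecule B faces C11, the closest contact at the top of the barrier is H10···H11 at 1.97 Å. The profile then shows a climb of 10.9 kcal/mol to the saddle point for molecule B. End minus start of molecule B comes to 0.2 kcal/mol, and the two count as level. The potential stands in for ωB97M-V/def2-TZVPD. We keep the scope of the search in view. One saddle point was found in each molecule, and others may exist. Now we set the pair of climbs side by side. Molecule A has the higher barrier, 26.0 kcal/mol above that of molecule B. The drawings differ in axis atom, partner ring and flanking groups. These are different molecules, so a gap in barrier need not come from the axis alone.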